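`CC[C:5](CC)=[O+:6][O-:4].[OH2:2]>>CC[C:5](CC)([O:6][OH:4])[OH:2]`

`CC[C:5](CC)=[O+:6][O-:4].C[OH:2]>>CC[C:5](CC)([O:6][OH:4])[O:2]C`

Taken from left to right as drawn, each of the two reactions is an addition of the O-H bond of a single water or alcohol molecule across a carbonyl oxide, computed in the gas phase.

One change separates the two: the group on O2 that is not H2 is hydrogen in the hydrogen member and methyl in the methyl member. Left-hand side, both members: the same carbonyl oxide, with C5 double-bonded to O6 and O4 on O6, positive charge on O6 and negative charge on O4. Its partner is one water molecule in the hydrogen member and one methanol molecule in the methyl member. Right-hand side: a single neutral molecule, where C5 carries O2 and a chain running O6, then O4, then H2. Same bond changes in both members: C5-O2 and O4-H2 form, O2-H2 is lost, and C5-O6 drops to a single bond. The changed group sits directly on O2, an atom whose bonds change, on each side: on the left O2 holds it beside H2, on the right beside C5.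

What is compared throughout is the electronic reaction energy at B3LYP-D3(BJ)/def2-SVP; one definition serves both members: right-hand side less left-hand side, taken between the separate, relaxed molecules of the two sides; two reaction energies within 1.0 kcal/mol of each other are too close to call; otherwise the more negative one is named as the lower; in the solvent model no structure is relaxed again: reactants and products stand as optimised in the gas phase.

In the gas phase, -44.9 kcal/mol is computed as the reaction energy of the hydrogen member, -43.7 kcal/mol as that of the methyl member; the two differ by 1.2 kcal/mol, with the hydrogen member the lower.

In a conductor-like polarizable continuum model of acetonitrile the hydrogen member shows a reaction energy of -37.1 kcal/mol, the methyl member one of -36.0 kcal/mol; the two differ by 1.1 kcal/mol, with the hydrogen member the lower.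

On paper, the methyl member's reaction forwards and the hydrogen member's backwards add up to an exchange, whose energy is the methyl member's reaction energy less the hydrogen member's.

The hydrogen member's reaction energy shifts by +7.8 kcal/mol between the gas phase and the conductor-like model of acetonitrile; the methyl member's shifts by +7.7 kcal/mol: the difference goes from +1.2 kcal/mol to +1.1 kcal/mol, a change of 0.1 kcal/mol.

The count for this class covers 156 pairs built from 119 reactions: 0.6 kcal/mol is the median size of a difference's change, 6.6 kcal/mol that of a reaction energy's shift; in eight pairs out of ten the change is 1.5 kcal/mol or less; a lower member can be named in the gas phase in 99 pairs: in the conductor-like model of acetonitrile the same member is lower in 91, the other in none, and the call is too close in 8; this pair was itself counted for the class.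

On a further pair from this class, carry the difference in the gas phase over unchanged; eight times out of ten the difference in the conductor-like model of acetonitrile lies within 1.5 kcal/mol of that; of the 99 ranked pairs the ranking survives in 91; a difference changes by 0.6 kcal/mol in the median, a reaction energy on its own shifts by 6.6 kcal/mol: at least twice as much; the counts compare one setting with the other and give no verdict on the continuum model.

Held against that rule, this pair's difference changes by 0.1 kcal/mol, within the rule's 1.5 kcal/mol; in the gas phase as in the conductor-like model of acetonitrile, the lower reaction energy belongs to the hydrogen member.

How often such an estimate holds was counted on some computed cases of the class; for further cases it may hold less often.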